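`CC(C)(C)[C:4]#[N+:2][S-:1].[CH:9]#[CH:8]>>CC(C)(C)[c:4]1[n:2][s:1][cH:8][cH:9]1`

`[CH:4]#[N+:2][S-:1].[CH:9]#[CH:8]>>[cH:4]1[n:2][s:1][cH:8][cH:9]1`

The two reactions drawn here belong to one class: read from left to right, each is a 1,3-dipolar cycloaddition of a nitrile sulfide to an alkyne.

One thing differs between the two drawings: C4 of the nitrile sulfide carries a tert-butyl group in the tert-butyl member and a hydrogen in the hydrogen member. The nitrile sulfide is a three-atom chain of C4, N2 and S1, with a triple bond between C4 and N2, a positive charge on N2 and a negative charge on S1. Its partner in both members is acetylene, with C8 and C9 joined by a triple bond and one hydrogen on each. Two new bonds form, C4-C9 and S1-C8, and none breaks as drawn. C4-N2 and C9-C8 are triple in the reactants and ring bonds in the products. That puts the changed group directly on an atom that takes a new bond. Each product is an isothiazole, a five-membered ring of C4, N2, S1, C8 and C9, with the tert-butyl group or the hydrogen on C4, beside N2.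

Two barriers that lie 1.0 kcal/mol or less apart count as too close to call; electronic energy and the gas phase hold for every barrier here; each structure is the one optimised at B3LYP-D3(BJ)/def2-SVP, whatever the level of its energy; a barrier means, for both members, the height above the separated molecules. The tert-butyl member's barrier stands at 11.7 kcal/mol and the hydrogen member's at 9.7 kcal/mol at B3LYP/def2-SVP, a gap of 2.0 kcal/mol with the hydrogen member as the lower. For the tert-butyl member the barrier at B3LYP-D3(BJ)/def2-SVP is 5.6 kcal/mol, for the hydrogen member it is 5.6 kcal/mol, alike to the tenth and so too close to call. The change from B3LYP/def2-SVP to B3LYP-D3(BJ)/def2-SVP moves the tert-butyl member's barrier by -6.1 kcal/mol and the hydrogen member's by -4.1 kcal/mol; the gap, the hydrogen member's barrier less the tert-butyl member's, goes from -2.0 kcal/mol to 0.0 kcal/mol: a move of 2.0 kcal/mol. Across 312 counted pairs of 247 reactions in this class, 7.7 kcal/mol is the median size of a barrier's move and 0.3 kcal/mol that of a gap's; eight of ten gaps move by 0.8 kcal/mol or less; where the gap is called at B3LYP/def2-SVP, in 111 pairs, the order holds at B3LYP-D3(BJ)/def2-SVP in 79, turns in 5 and is too close to call in 27; the count holds this pair too. For a further pair of this class, the gap at B3LYP-D3(BJ)/def2-SVP is estimated as the gap at B3LYP/def2-SVP, plus or minus 0.8 kcal/mol in eight cases of ten; against a gap's 0.3 kcal/mol, a barrier's own median move is 7.7 kcal/mol: twice as much or more; these numbers leave aside how near either level comes to the truth. Here the gap moves by 2.0 kcal/mol and so lies beyond the 0.8 kcal/mol that eight of ten keep; the pair's order, called at B3LYP/def2-SVP, comes too close to call at B3LYP-D3(BJ)/def2-SVP.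

How often such an estimate holds was counted on some computed cases of the class; for further cases it may hold less often.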